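What sits on and next to the reacting atoms? In `C[C:3](=[O:4])[N:8](C(F)F)[Si:7](C)(C)C`, N8 carries three groups: a difluoromethyl group, whose carbon bears two fluorine atoms and a hydrogen; the silicon Si7 with its three methyl groups; and the carbonyl carbon C3. C3 also bears a methyl group and is double-bonded to O4. This molecule is an amide with a trimethylsilyl group on its nitrogen.

What stands on the other side? In `C/[C:3]([O:4][Si:7](C)(C)C)=[N:8]\C(F)F`, C3 carries the methyl group, O4 and N8; the trimethylsilyl group sits on O4 and the difluoromethyl group on N8. This molecule is a silyl imidate. Neither side holds a ring or a formal charge, and the two molecules are isomers.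

As drawn, from left to right, this step is a 1,3-shift of a silyl group from nitrogen to oxygen.

Which bonds are new and which are gone? Si7-O4 forms and Si7-N8 breaks. N8-C3 rises to a double bond, and C3-O4 drops to a single bond.

How many neighbours do the two heteroatoms have on each side? O4 has one on the left, C3, and two on the right, C3 and Si7. N8 has three on the left and two on the right.

The energies are electronic, in the gas phase; reaction energies are differences between the reactant and the product, each at its lowest located minimum; one set of geometries, optimised at B3LYP-D3(BJ)/def2-SVP, serves both levels. This step's reaction energy reads 3.5 kcal/mol at B3LYP-D3(BJ)/def2-SVP and 0.8 kcal/mol at B3LYP-D3(BJ)/def2-TZVP: a shift of -2.7 kcal/mol. Within the class, over 198 counted steps, the shift has its median at -1.7 kcal/mol; -2.3 kcal/mol to -1.5 kcal/mol holds eight of ten; this step is among those counted and lies under that span. Given a further step of the class, its reaction energy at B3LYP-D3(BJ)/def2-SVP less 1.7 kcal/mol stands for the one at B3LYP-D3(BJ)/def2-TZVP, give or take 0.6 kcal/mol, as far as that span reaches from the median; that margin is on the change of level alone. On this step: 3.5 kcal/mol less 1.7 kcal/mol gives 1.8 kcal/mol; the value computed at B3LYP-D3(BJ)/def2-TZVP is 0.8 kcal/mol; the difference, 1.0 kcal/mol, is outside the margin.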